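To the forecaster the step was a shift of a methyl group across a nitrogen atom. The drawn structures set the frame. In `C[C:7](C)([NH:6][CH:3]=O)[CH3:9]` the quaternary carbon C7 carries three methyl groups, one of them C9, and the nitrogen N6, which is bonded in turn to the formyl carbon C3. The products are `C[C:7](C)=[NH:6]` and `O=[CH:3][CH3:9]`. Reaching them requires that C9-C3 forms, that C7-C9 breaks and that N6-C3 breaks, while C7-N6 rises to a double bond. The four reacting atoms C7, N6, C3 and C9 make up a ring of four atoms at the transition state.

The forecaster reasoned that the migrating methyl group would have to bridge two carbon atoms kept apart by the nitrogen. It reasoned that orbital overlap in such a bridge should be poor. The forecaster thought that the amide bond would resist cleavage because the lone pair of the nitrogen shares in the carbonyl group. The forecaster judged that nothing in the molecule would assist, since no acid, base or suitably placed lone pair could open a polar route. From these points a very difficult passage over the saddle point was expected.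

For the geometry, the forecaster pictured C7-C9 as stretched well beyond an ordinary single bond. The amide bond N6-C3 was expected to trail somewhat because it should keep part of its double-bond character, and it was expected to be stretched but still short of cleavage. The forecaster assumed that breaking and forming would be about equally advanced, so the transition state was expected to lie centrally on the path.

The geometry of the optimised structures comes next, beginning with the bond to the migrating methyl group. The reactant minimum has C7-C9 measuring 1.54 Å at the reactant end of the path, and the saddle point has C7-C9 measuring 2.33 Å at the transition state. The forecast of 2.15 Å for C7-C9 came out 0.18 Å too short. The amide bond starts with N6-C3 measuring 1.36 Å at the reactant end of the path, and the saddle point shows N6-C3 measuring 1.59 Å at the transition state. On this bond, the forecast of 1.95 Å for N6-C3 came out 0.36 Å too long. The new bond appears with C9-C3 measuring 1.96 Å, against C9-C3 measuring 1.50 Å at the product end of the path.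

How far has each bond come at the saddle point? For this question the bond orders are of Wiberg's kind, in the IAO basis and the charges are IAO charges, at B3LYP-D3(BJ)/def2-SVP. The analysis finds that C7-C9 stands at 77% of its change in bond order at the transition state, that C9-C3 stands at 51% of its change in bond order and that N6-C3 stands at 42% of its change in bond order. The bond that gains double-bond character in the drawn structures is described by a C7-N6 bond order of 1.28. On average the three forming and breaking bonds stand at 57% of their change in bond order. As to the place of the saddle point, the blind forecast that the transition state would be central holds: the saddle point is central.

What remains is the height of the saddle point. For the energy, the level is ωB97M-V/def2-TZVP//B3LYP-D3(BJ)/def2-SVP in the gas phase and the energies are given in electronic energy, unless something else is named; a barrier is counted from the minimum at the reactant end of the path. The calculation yields a barrier in electronic energy above the minimum at the reactant end of the path at ωB97M-V/def2-TZVP//B3LYP-D3(BJ)/def2-SVP in the gas phase that comes to 94.5 kcal/mol. The blind forecast of 68.0 kcal/mol for the barrier in electronic energy above the minimum at the reactant end of the path at ωB97M-V/def2-TZVP//B3LYP-D3(BJ)/def2-SVP in the gas phase came out 26.5 kcal/mol too low.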